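Look at `C[Si](C)(C)CC[C:7]#[CH:3].C[B:5](Cl)[Cl:4]>>C[Si](C)(C)CC/[C:7](=[CH:3]/[Cl:4])[B:5](C)Cl` and list what has to happen: C7-B5 forms, C3-Cl4 forms and B5-Cl4 breaks. That makes two new bonds and one lost bond. What else differs in the drawing? C7-C3 is a triple bond on the left and a double bond on the right. Now, which atom carries what? C3 is the alkyne end that bears hydrogen, and in the product it bears Cl4 as well. C7 carries the chain that runs through two methylene groups to the trimethylsilyl group, and in the product it is also bonded to B5. B5 starts with a methyl group and two chlorine atoms, and it ends with the methyl group, one chlorine atom and C7. So Cl4 passes from B5 to C3.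

The step drawn here, read from left to right, is a haloboration of an alkyne, boron and the halogen adding to one side over four centres.

The saddle point and the minima on both sides were optimised at B3LYP-D3(BJ)/def2-SVP. Every other level you meet today is a single point on those structures. Two questions stay open. How high does the saddle point stand above the separated molecules? And how far does that number differ from level to level?

Start with the level of the optimisation itself: here the level is B3LYP-D3(BJ)/def2-SVP in the gas phase, energies are told in electronic energy and a barrier is measured from the separated molecules, save where something else is named. For this saddle point the calculation gives a 12.8 kcal/mol barrier above the separated molecules, in electronic energy at B3LYP-D3(BJ)/def2-SVP in the gas phase. The step as a whole carries a reaction energy that comes to -17.0 kcal/mol between the separate, relaxed molecules of the two sides, in electronic energy at B3LYP-D3(BJ)/def2-SVP in the gas phase.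

Now keep the functional and change only the basis set. What does the next single point give? You get a 12.9 kcal/mol barrier above the separated molecules, in electronic energy at B3LYP-D3(BJ)/6-31G(d)//B3LYP-D3(BJ)/def2-SVP in the gas phase. For the two sides of the step you read a reaction energy that comes to -19.0 kcal/mol between the separate, relaxed molecules of the two sides, in electronic energy at B3LYP-D3(BJ)/6-31G(d)//B3LYP-D3(BJ)/def2-SVP in the gas phase. Set against B3LYP-D3(BJ)/def2-SVP, B3LYP-D3(BJ)/6-31G(d)//B3LYP-D3(BJ)/def2-SVP moves the barrier, counted from the separated molecules, by 0.1 kcal/mol: the two values count as about the same; both barriers are in electronic energy in the gas phase.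

Try one further basis set with that functional. What comes out this time? This single point yields a 17.5 kcal/mol barrier above the separated molecules, in electronic energy at B3LYP-D3(BJ)/def2-TZVP//B3LYP-D3(BJ)/def2-SVP in the gas phase. The step then carries a reaction energy that comes to -14.2 kcal/mol between the separate, relaxed molecules of the two sides, in electronic energy at B3LYP-D3(BJ)/def2-TZVP//B3LYP-D3(BJ)/def2-SVP in the gas phase. Set against B3LYP-D3(BJ)/def2-SVP, B3LYP-D3(BJ)/def2-TZVP//B3LYP-D3(BJ)/def2-SVP raises the barrier, counted from the separated molecules, by 4.7 kcal/mol; both barriers are in electronic energy in the gas phase.

Last, change functional and basis set at once, on the very same structures. What do you find? The saddle point now comes with a 17.8 kcal/mol barrier above the separated molecules, in electronic energy at ωB97X-D/6-311+G(d,p)//B3LYP-D3(BJ)/def2-SVP in the gas phase. For the step you have a reaction energy that comes to -14.3 kcal/mol between the separate, relaxed molecules of the two sides, in electronic energy at ωB97X-D/6-311+G(d,p)//B3LYP-D3(BJ)/def2-SVP in the gas phase. Set against B3LYP-D3(BJ)/def2-SVP, ωB97X-D/6-311+G(d,p)//B3LYP-D3(BJ)/def2-SVP raises the barrier, counted from the separated molecules, by 5.0 kcal/mol; both barriers are in electronic energy in the gas phase.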